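Bonds to track in `COc1cccc([C@H:5]([CH:1]=[CH2:2])[O:7][C:4](C)=[NH:9])c1>>COc1cccc(/[CH:5]=[CH:1]/[CH2:2][NH:9][C:4](C)=[O:7])c1`: N9-C2 has to form and O7-C5 has to break. Reading the two sides, C4 carries the methyl group and stays bonded to both O7 and N9. C4-O7 rises to a double bond and N9-C4 drops to a single bond. Along the chain, C5-C1 rises to a double bond and C1-C2 drops to a single bond. C5 keeps the ring with the methoxy group. As drawn, from left to right, this step is a [3,3]-sigmatropic rearrangement of an allylic imidate to an amide (the Overman type).

Geometry note: the saddle point and the minima on both sides were optimised at B3LYP-D3(BJ)/def2-SVP, and every other level below is a single point on those geometries. At the saddle point the reacting atoms form a ring of six atoms, a chair.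

What to pin down for this step: how high is the barrier at the geometry's own level? How far does the number differ at each of the other levels? And what is the reaction energy at each? Convention for these notes: unless something else is named, an energy here is an electronic energy at B3LYP-D3(BJ)/def2-SVP in the gas phase and a barrier is counted from the reactant at its lowest located minimum.

Shifts get written down ahead of the barriers, one level at a time. Start with the level that shares the geometry's basis set and its functional name: going from B3LYP-D3(BJ)/def2-SVP to B3LYP/def2-SVP//B3LYP-D3(BJ)/def2-SVP, in electronic energy in the gas phase, raises the barrier, counted from the reactant at its lowest located minimum, by 1.4 kcal/mol. Next come two levels that share one functional and differ in basis set. For the first of these, going from B3LYP-D3(BJ)/def2-SVP to PBE0-D3(BJ)/def2-SVP//B3LYP-D3(BJ)/def2-SVP, in electronic energy in the gas phase, raises the barrier, counted from the reactant at its lowest located minimum, by 3.7 kcal/mol. For the second, going from B3LYP-D3(BJ)/def2-SVP to PBE0-D3(BJ)/def2-TZVP//B3LYP-D3(BJ)/def2-SVP, in electronic energy in the gas phase, raises the barrier, counted from the reactant at its lowest located minimum, by 1.7 kcal/mol. Two levels remain. Going from B3LYP-D3(BJ)/def2-SVP to ωB97M-V/def2-TZVP//B3LYP-D3(BJ)/def2-SVP, in electronic energy in the gas phase, raises the barrier, counted from the reactant at its lowest located minimum, by 5.8 kcal/mol. To close the list, going from B3LYP-D3(BJ)/def2-SVP to ωB97X-D/6-311+G(d,p)//B3LYP-D3(BJ)/def2-SVP, in electronic energy in the gas phase, raises the barrier, counted from the reactant at its lowest located minimum, by 5.0 kcal/mol.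

Now the barriers in that same order, with the geometry's own level in front: the barrier in electronic energy above the reactant at its lowest located minimum in the gas phase, always with the saddle point and the minima on both sides as optimised at B3LYP-D3(BJ)/def2-SVP, comes to 33.4 kcal/mol at B3LYP-D3(BJ)/def2-SVP, 34.8 kcal/mol at B3LYP/def2-SVP, 37.1 kcal/mol at PBE0-D3(BJ)/def2-SVP, 35.1 kcal/mol at PBE0-D3(BJ)/def2-TZVP, 39.2 kcal/mol at ωB97M-V/def2-TZVP and 38.4 kcal/mol at ωB97X-D/6-311+G(d,p).

The other end of the path is the product `COc1cccc(/[CH:5]=[CH:1]/[CH2:2][NH:9][C:4](C)=[O:7])c1`, with the carbonyl on C4 and the new double bond between C5 and C1. For this step the calculation arrives at a reaction energy of -23.3 kcal/mol in electronic energy between the reactant and the product, each at its lowest located minimum at B3LYP-D3(BJ)/def2-SVP in the gas phase. Next in the same order stands a reaction energy of -25.2 kcal/mol in electronic energy between the reactant and the product, each at its lowest located minimum at B3LYP/def2-SVP//B3LYP-D3(BJ)/def2-SVP in the gas phase, then a reaction energy of -24.8 kcal/mol in electronic energy between the reactant and the product, each at its lowest located minimum at PBE0-D3(BJ)/def2-SVP//B3LYP-D3(BJ)/def2-SVP in the gas phase. The pair after that is a reaction energy of -23.1 kcal/mol in electronic energy between the reactant and the product, each at its lowest located minimum at PBE0-D3(BJ)/def2-TZVP//B3LYP-D3(BJ)/def2-SVP in the gas phase and a reaction energy of -18.9 kcal/mol in electronic energy between the reactant and the product, each at its lowest located minimum at ωB97M-V/def2-TZVP//B3LYP-D3(BJ)/def2-SVP in the gas phase. The entry that closes these notes is a reaction energy of -22.3 kcal/mol in electronic energy between the reactant and the product, each at its lowest located minimum at ωB97X-D/6-311+G(d,p)//B3LYP-D3(BJ)/def2-SVP in the gas phase.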